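Bonds to make and break in `c1ccc([C:5]#[N+:6][CH2-:4])cc1.[CH2:8]=[CH2:9]>>c1ccc([C:5]2=[N:6][CH2:4][CH2:9][CH2:8]2)cc1`, for my own later reference.

The step drawn here, read from left to right, is a 1,3-dipolar cycloaddition of a nitrile ylide to an alkene.

C5-C8 and C4-C9 are the two bonds that form, and none breaks. C8-C9 drops to a single bond.

The nitrile ylide `[CH2-:4][N+:6]#[C:5]c1ccccc1` is a linear-drawn chain of three heavy atoms. C5 carries a phenyl ring and no hydrogen, and it is triply bonded to N6. N6 has the formal positive charge and a single bond to C4. C4 is a methylene carbon with the formal negative charge.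

The alkene `[CH2:8]=[CH2:9]` is the bare two-carbon partner: C8 and C9 are methylene ends joined by a double bond, with no substituent on either.

The product `c1ccc([C:5]2=[N:6][CH2:4][CH2:9][CH2:8]2)cc1` has a new five-membered ring of C5, C8, C9, C4 and N6, and it carries no formal charge. C5 now bears the phenyl ring, a single bond to C8 and a double bond to N6. C4 now bears two hydrogens, N6 and C9.

Gas phase, electronic energies, barriers from the separated molecules; the geometries come from B3LYP-D3(BJ)/def2-SVP.

The barrier of this step: 2.2 kcal/mol at B3LYP-D3(BJ)/def2-SVP; 3.6 kcal/mol at B3LYP-D3(BJ)/def2-TZVP; the move, +1.4 kcal/mol.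

In its class, 250 steps computed alike, the same change comes to +1.9 kcal/mol in the median and to between +1.4 kcal/mol and +2.6 kcal/mol in eight of ten: this step lies at the lower edge of that span.

The B3LYP-D3(BJ)/def2-TZVP barrier of a next step computed alike is estimated from its B3LYP-D3(BJ)/def2-SVP barrier by adding the class's median, and 0.7 kcal/mol is the allowance: eight of ten or more of the steps counted came within the allowance.

With no median added, this step's two barriers, 2.2 kcal/mol and 3.6 kcal/mol, are 1.4 kcal/mol apart; with the median added the sum reads 4.1 kcal/mol and misses by 0.5 kcal/mol: within the allowance.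

This step is itself among the 250 steps counted.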